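Let us start with what the forecaster could see, and what not. It had the two drawn structures, the list of bonds that change, and the name of the method. It had no energy, no distance and no bond order from the calculation. You are in the same position for a moment, so look at the reactant, `CC(C)O[CH2:6]/[CH:9]=[CH:2]\[CH:1]=[CH2:5]`, and at the product, `CC(C)O/[CH:6]=[CH:9]/[CH:2]=[CH:1]\[CH3:5]`.

What do the drawings tell you? C6 carries the isopropoxy group and the hydrogen H6. From C6 the chain runs through C9, C2 and C1 to the terminal methylene carbon C5. The double bond between C9 and C2 is drawn cis, and that puts C6 and C1 on the same side of it. In the product the former H6 stands on C5, which has become a methyl group. H6-C6 breaks and H6-C5 forms. C6-C9 rises to a double bond and C9-C2 drops to a single bond. C2-C1 rises to a double bond and C1-C5 drops to a single bond. The oxygen now stands on a doubly bonded carbon at the end of the new diene.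

How did the forecaster get from there to its guesses? The forecaster pictured a hydrogen shift across the five carbons, with the hydrogen sitting roughly between C6 and C5 at the top of the path. It reasoned that the oxygen lone pair should weaken the bond from C6 to H6. It also thought that the same lone pair would be conjugated with the new diene in the product, so the step should run downhill. Both effects, the forecaster argued, should bring the barrier below that of the same shift in a chain bearing no such group. The forecaster reasoned that a more stable product and an easier release of the hydrogen should leave the breaking bond somewhat shorter than the forming one at the saddle point. Shifts of this kind were thought to stay balanced, so the forecaster judged the position of the transition state to be central.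

Now to the optimised structures, and geometry comes before energy. Where is H6 at the outset? It begins with an H6-C6 distance of 1.11 Å at the reactant end of the path. At the saddle point you find an H6-C6 distance of 1.42 Å at the transition state. For this breaking bond, the forecast of 1.42 Å for H6-C6 is exactly the calculated value and counts as a hit. Turn to the other side of the hydrogen, where the calculation puts an H6-C5 distance of 1.46 Å. The forecast of 1.50 Å for H6-C5 is 0.04 Å longer than the calculated value and counts as a hit. Once the hydrogen has arrived, the new bond settles at an H6-C5 distance of 1.10 Å at the product end of the path.

How far has each bond come in terms of bond order? One convention is needed for that: bond orders are Wiberg bond orders in the IAO basis and charges are IAO charges, at B3LYP-D3(BJ)/def2-SVP. The hydrogen is shared between its two carbons, with a bond order of 0.47 for H6-C6 at the transition state and a bond order of 0.44 for H6-C5. Along the carbon chain the computed values are a bond order of 1.30 for C6-C9, a bond order of 1.49 for C9-C2 and a bond order of 1.43 for C2-C1. The remaining link of the chain shows a bond order of 1.41 for C1-C5. Counted as progress, the two forming and breaking bonds have made 48% of their change in bond order on average. As to where on the path the saddle point lies, the blind forecast that the transition state would be central holds: the saddle point is central.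

Does the motion over the top belong to the hydrogen? The saddle point has a single imaginary frequency of 1552i cm-1. Within that mode, of the stretching of the two forming and breaking bonds in the imaginary mode, H6-C6 makes up 52%.

What remains is the height of the climb, and you need to know how energies are counted: unless something else is named, an energy here is an electronic energy with zero-point energy at ωB97M-V/def2-TZVP on geometries from B3LYP-D3(BJ)/def2-SVP in the gas phase, and a barrier is counted from the reactant at its lowest located minimum. Between the two ends of the step the calculation finds a reaction energy in electronic energy with zero-point energy between the separate, relaxed molecules of the two sides at ωB97M-V/def2-TZVP//B3LYP-D3(BJ)/def2-SVP in the gas phase that comes to -7.4 kcal/mol. The way over the saddle point costs a barrier of 30.8 kcal/mol in electronic energy with zero-point energy above the reactant at its lowest located minimum at ωB97M-V/def2-TZVP//B3LYP-D3(BJ)/def2-SVP in the gas phase. Set beside that number, the blind forecast of 32.0 kcal/mol for the barrier in electronic energy with zero-point energy above the reactant at its lowest located minimum at ωB97M-V/def2-TZVP//B3LYP-D3(BJ)/def2-SVP in the gas phase lies 1.2 kcal/mol over the calculated value and counts as a hit.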